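The dipole `C[N+:9](=[CH2:1])[CH2-:4]` has two bare methylene ends, C1 and C4, and a methyl group on N9 between them. The alkene `C/[CH:5]=[CH:3]/CO` carries a methyl group on C5 and a hydroxymethyl group on C3. The second dipole, `C/[N+:9]([CH2-:4])=[CH:1]\C`, differs in one group: C1 bears a methyl group in place of one of its hydrogens. These two dipoles give the pair its names, the hydrogen member and the methyl member.

What has to happen is the same in both, as drawn for the hydrogen member: `C[N+:9](=[CH2:1])[CH2-:4].C/[CH:5]=[CH:3]/CO>>C[N:9]1[CH2:1][C@H:5](C)[C@@H:3](CO)[CH2:4]1`. C1-C5 and C4-C3 form and close a ring of five atoms, while C5-C3 drops to a single bond and so does C1-N9. The varied group thus stands on an atom that gains a bond, and the atom at the other end of that bond, C5, carries the methyl group of the alkene.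

What should the new group do to the barrier? From the structures the forecaster expected the hydrogen member to have the lower barrier. The forecaster reasoned that the two methyl groups would have to pass close to each other as C1-C5 closed. The forecaster thought that a methyl group on C1 would bring only a small electronic gain. It judged that this gain would count for little against the penalty at the forming bond. It also guessed a definite size for the gap by which the hydrogen member would lie below the methyl member.

Unless something else is named, an energy here is an electronic energy at ωB97M-V/def2-TZVP on geometries from B3LYP-D3(BJ)/def2-SVP in the gas phase and a barrier is counted from the separated molecules. The blind forecast that the hydrogen member would have the lower barrier does not hold: the barrier in electronic energy above the separated molecules at ωB97M-V/def2-TZVP//B3LYP-D3(BJ)/def2-SVP in the gas phase for the methyl member, -1.8 kcal/mol, is lower than that for the hydrogen member, -0.1 kcal/mol. On the size of the gap, the blind forecast of 2.5 kcal/mol for the gap by which the hydrogen member would lie below the other, both barriers taken in electronic energy above the separated molecules at ωB97M-V/def2-TZVP//B3LYP-D3(BJ)/def2-SVP in the gas phase, came out 4.2 kcal/mol too large. In the calculation, the barrier in electronic energy above the separated molecules at ωB97M-V/def2-TZVP//B3LYP-D3(BJ)/def2-SVP in the gas phase of the methyl member lies 1.7 kcal/mol below that of the hydrogen member.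

How long is C1-C5, the bond with the new group at one end? C1-C5 at the transition state of the hydrogen member, 2.49 Å, is longer than that bond at the transition state of the methyl member, 2.43 Å. And C4-C3, at the methylene end? C4-C3 at the transition state of the hydrogen member, 2.52 Å, is shorter than that bond at the transition state of the methyl member, 2.57 Å.

How do the two distances stand within each member? For the hydrogen member, C1-C5 at the transition state of the hydrogen member, 2.49 Å, and C4-C3, 2.52 Å, are about the same. C1-C5 at the transition state of the methyl member, 2.43 Å, is shorter than C4-C3, 2.57 Å.

By bond order is meant the Wiberg bond order in the IAO basis, at B3LYP-D3(BJ)/def2-SVP. How far along is each forming bond on that measure? C1-C5 and C4-C3 are about equally far along at the transition state of the hydrogen member, and at the transition state of the methyl member, C1-C5 and C4-C3 are about equally far along. The two members are about the same in the mean share of their change in bond order that the two forming bonds have made and the synchronicity, all at the transition state. For the path as a whole, the transition state is early in both members.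

Where does the step end? The reaction energy in electronic energy between the separate, relaxed molecules of the two sides at ωB97M-V/def2-TZVP//B3LYP-D3(BJ)/def2-SVP in the gas phase for the hydrogen member, -76.8 kcal/mol, is lower than that for the methyl member, -75.7 kcal/mol.

What do the two barriers look like with the method that gave the geometries? There, the barrier in electronic energy above the separated molecules at B3LYP-D3(BJ)/def2-SVP in the gas phase for the methyl member, -4.7 kcal/mol, is lower than that for the hydrogen member, -2.5 kcal/mol.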